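How high is the barrier when one aromatic ring swings past its neighbour? Before you reach for an answer, turn to the drawings. Here is `CN1Cc2n[n:10]([CH2:3]c3ccccc3)[c:7](-[c:6]3[cH:4]ccc[c:9]3[F:1])[c:2]2[CH2:5]1`, molecule A. Here, beside it, is `O=c1[nH]c2ccc(Cl)[cH:11][c:20]2[c:18](-[c:16]2[c:13]([F:19])ccc[cH:14]2)[c:12]1[CH2:15]CO`, molecule B. Each shows the passage of two joined aromatic rings through one plane. Start with what the two drawings share: in each, one end of the axis sits on a benzene ring, and that ring carries a fluorine on one carbon beside the axis and a hydrogen on the other. OrbMol v2 (a neural network potential) supplied both energies and geometries. Now see what differs at the other end of the axis. In molecule A, C7 belongs to a five-membered aromatic ring with two nitrogens side by side, and a second five-membered ring is fused to it. In molecule B, C18 belongs to a six-membered ring holding a carbonyl group and a ring nitrogen, and a benzene ring with a chlorine is fused to it.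

Take molecule A first, and read the labels around its axis. Around C7-C6 of molecule A, C2 belongs to a fused ring, N10 bears a methylene carbon, C4 bears a hydrogen and C9 bears a fluorine. That methylene carbon carries a phenyl ring, and the fused ring holds a nitrogen with a methyl group. Which atoms pass each other at the top? At the transition state N10 of molecule A faces C4 and C2 faces C9. The torsion angle N10-C7-C6-C9 of molecule A is -179° at the saddle point. How far do the rings turn to get there? At the saddle point the angle between the two ring planes of molecule A comes to 2°; it is about 65° at the start and about 55° at the end. Now look along the two edges. Where N10 of molecule A passes C4, H3···H4 closes to 1.94 Å in the transition structure. At the saddle point, where C2 of molecule A meets C9, H5···F1 is down to 2.29 Å. Then check the axis and the angle beside it. At the saddle point C7-C6 of molecule A comes to 1.48 Å; it is 1.47 Å at the start and 1.47 Å at the end. At the start the angle C2-C7-C6 of molecule A is 133°, at the transition state 131°, at the end 131°. How high, then, is this barrier? Gas-phase electronic energy is meant, measured from the starting minimum. On that scale you read a 5.6 kcal/mol barrier for molecule A. One starting conformer of each molecule was followed. And how do the two ends compare? The end minus the start of molecule A comes to 0.3 kcal/mol, and the two count as level. The potential approximates ωB97M-V with def2-TZVPD.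

Now move to molecule B and read its labels the same way. Around C18-C16 of molecule B, C13 bears a fluorine, C14 bears a hydrogen, C20 belongs to a fused ring and C12 bears a methylene carbon. That methylene carbon starts a chain of two carbons ending in a hydroxyl group. Which atoms pass each other this time? At the transition state C20 of molecule B faces C14 and C12 faces C13. The torsion angle C20-C18-C16-C13 of molecule B is -177° at the saddle. How far do these rings turn? The angle between the two ring planes of molecule B is about 80° at the start, 10° at the saddle and about 75° at the end. On the edge where C20 of molecule B faces C14, the closest contact at the transition state is H11···H14 at 2.15 Å. Where C12 of molecule B passes C13, H15···F19 closes to 1.96 Å in the transition structure. Follow the axis and the ring angle once again. At the transition state C18-C16 of molecule B comes to 1.50 Å; it is 1.49 Å at the start and 1.49 Å at the end. The angle C18-C16-C14 of molecule B is 122° at the start, 119° at the transition state and 122° at the end. And the energy? You now face a climb of 30.0 kcal/mol to the saddle point for molecule B, paired with 28.6 kcal/mol for the reverse step of molecule B. The end of molecule B lies 1.4 kcal/mol above the start.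

Set the two side by side. From molecule A to molecule B the barrier goes up by 24.4 kcal/mol. Keep the drawings in view as you read that gap: the ring at the far end of the axis is five-membered in one and six-membered in the other, and the groups beside the axis differ as well. These are different molecules, so a gap in barrier need not come from the axis alone. Each drawing also carries groups away from the axis, the methyl group in one and the chlorine in the other. Each molecule has one computed transition state here, and more may exist.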